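Study notes, one step, the cyano-substituted aryl case. Start from the anion `C[C:4](=O)[O:6][N-:3][C:1](=[O:5])[c:8]1ccc(C#N)cc1`. N3 bears the formal negative charge and has two neighbours: the carbonyl carbon C1, which carries O5, and the oxygen O6, whose other bond goes to C4 of the acetyl group. C1 also holds the benzene ring through C8, and the cyano group stands on the ring carbon opposite C8. So C1 sits between C8 and N3, and N3 sits between C1 and O6.

The whole step as drawn: `C[C:4](=O)[O:6][N-:3][C:1](=[O:5])[c:8]1ccc(C#N)cc1>>C[C:4](=O)[O-:6].N#Cc1cc[c:8]([N:3]=[C:1]=[O:5])cc1`.

The step drawn here, read from left to right, is a Lossen rearrangement of an O-acyl hydroxamate anion to an isocyanate and a carboxylate ion.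

Reading the two sides against each other: the acetyl group leaves with O6 as the carboxylate `C[C:4](=O)[O-:6]`, and the ring, N3, C1 and O5 stay in one piece as the isocyanate `N#Cc1cc[c:8]([N:3]=[C:1]=[O:5])cc1`. One new bond appears: C8-N3 forms. Two bonds are lost: C8-C1 breaks and N3-O6 breaks. On the right-hand side, C1-N3 rises to a double bond. The formal negative charge stands on N3 at the left and on O6 at the right. The open points are the place of the transition state, the spacing of the three drawn changes and the height of the climb.

Conventions for everything below: the level is B3LYP-D3(BJ)/ma-def2-SVP (with p functions on hydrogen) in a conductor-like polarizable continuum model of water and the energies are given in electronic energy, unless something else is named; a barrier is counted from the minimum at the reactant end of the path; the geometries were optimised in that medium too. The bond orders are of Wiberg's kind, in the IAO basis and the charges are IAO charges. Along the path the bonds change in one stage.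

Now the drawn bonds, with N3-O6 and C8-N3 as the pair to watch: 25% into the stretch of the path in which the bonds change, the electronic energy at B3LYP-D3(BJ)/ma-def2-SVP (with p functions on hydrogen) in a conductor-like polarizable continuum model of water stands at 22.6 kcal/mol above the minimum at the reactant end of the path; C8-N3 is 2.11 Å long (bond order 0.14), C8-C1 is 1.56 Å long (0.82), N3-O6 is 1.90 Å long (0.57).

Where does the transition state lie? The transition state comes at 42% of the stretch of the path in which the bonds change. The climb to that saddle point comes to a barrier of 28.9 kcal/mol in electronic energy above the minimum at the reactant end of the path at B3LYP-D3(BJ)/ma-def2-SVP (with p functions on hydrogen) in a conductor-like polarizable continuum model of water. Beside it stands a barrier of 32.5 kcal/mol in electronic energy above the minimum at the reactant end of the path at ωB97M-V/def2-TZVP//B3LYP-D3(BJ)/ma-def2-SVP (with p functions on hydrogen) in a conductor-like polarizable continuum model of water.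

How far have the bond changes come at the transition state? Judged by how far the bond changes have come at the transition state, 47% on average (under 40% early, over 60% late), the transition state is central; the per cent of the stretch says where it lies on the way, which is another measure.

And where does N3-O6 stand there against C8-N3 and C8-C1? At the transition state, C8-N3 is less advanced than N3-O6, and at the transition state, N3-O6 is further along than C8-C1.

Do the three bonds change together or one after the other? Along the path C8-N3 lags behind N3-O6, and along the path C8-C1 lags behind N3-O6.

Back to the ring carbon C8 and its two partners, C1 and N3: 74% into the stretch of the path in which the bonds change, the electronic energy at B3LYP-D3(BJ)/ma-def2-SVP (with p functions on hydrogen) in a conductor-like polarizable continuum model of water stands at 2.5 kcal/mol above the minimum at the reactant end of the path; C8-N3 is 1.53 Å long (bond order 0.85), C8-C1 is 1.91 Å long (0.17), N3-O6 is 2.51 Å long (0.01).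

The point at 74% of that stretch is not the path's end: its energy stands 37.4 kcal/mol above the minimum at the product end of the path. The step as a whole carries a reaction energy of -34.9 kcal/mol in electronic energy between the minima at the two ends of the path at B3LYP-D3(BJ)/ma-def2-SVP (with p functions on hydrogen) in a conductor-like polarizable continuum model of water.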